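`NC(=O)[C@@H]1C[C@@H:3]2[CH:7]=[CH:1][C@H:9]1[N:2]=[N:5]2`

Notes to self, read the drawing first. An azo bridge, N2 double-bonded to N5, spans the two ring carbons C9 and C3. C9 sits next to the ring carbon that carries the carboxamide group, and C3 sits next to a ring methylene. C1 and C7 are double-bonded to each other, and they link C3 to C9 by a second route.

The step as drawn: `NC(=O)[C@@H]1C[C@@H:3]2[CH:7]=[CH:1][C@H:9]1[N:2]=[N:5]2>>NC(=O)[C@@H]1C[CH:3]=[CH:7][CH:1]=[CH:9]1.[N:5]#[N:2]`

As drawn, from left to right, this step is a retro-Diels-Alder loss of dinitrogen from the bridged adduct of an azine and an alkene or allene.

Reading the two sides against each other: C3-N5 and N2-C9 break, C1-C7 drops to a single bond, and C3-C7 and C9-C1 each rise to a double bond. The two nitrogens leave as dinitrogen and the carbon ring stays behind as a conjugated diene.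

From the structures alone, the forecaster expected six electrons to move in a closed loop through a single, fairly synchronous transition state. The forecaster reasoned that the double bond between C1 and C7 would lower the barrier considerably, in the mistaken belief that the new pi bonds would be conjugated with it; in fact that bond becomes single, and they are conjugated with each other across it. It judged that the carboxamide group would sit outside the reacting loop and would shift the barrier only weakly. The forecaster expected the reaction energy to rest on the very strong nitrogen-nitrogen triple bond and on the gain of a conjugated diene. It concluded that the step should run downhill.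

Now the energies. Here the level is ωB97M-V/def2-TZVP//B3LYP-D3(BJ)/def2-SVP in the gas phase, energies are told in electronic energy and a barrier is measured from the reactant at its lowest located minimum, save where something else is named.

The calculation gives a 10.2 kcal/mol barrier in electronic energy above the reactant at its lowest located minimum at ωB97M-V/def2-TZVP//B3LYP-D3(BJ)/def2-SVP in the gas phase.

The blind forecast of 23.0 kcal/mol for the barrier in electronic energy above the reactant at its lowest located minimum at ωB97M-V/def2-TZVP//B3LYP-D3(BJ)/def2-SVP in the gas phase came out 12.8 kcal/mol too high.

Next question: what happens to that saddle point as the kind of energy changes? With the vibrations starting to count, the first stop is an 8.4 kcal/mol barrier in electronic energy with zero-point energy above the reactant at its lowest located minimum at ωB97M-V/def2-TZVP//B3LYP-D3(BJ)/def2-SVP in the gas phase. The second stop is an 8.6 kcal/mol barrier in enthalpy above the reactant at its lowest located minimum at ωB97M-V/def2-TZVP//B3LYP-D3(BJ)/def2-SVP in the gas phase. Then comes an 8.1 kcal/mol barrier in free energy (harmonic, 1 atm) above the reactant at its lowest located minimum at ωB97M-V/def2-TZVP//B3LYP-D3(BJ)/def2-SVP in the gas phase. The other treatment of the low modes gives an 8.2 kcal/mol barrier in free energy (low modes after Grimme, 1 atm) above the reactant at its lowest located minimum at ωB97M-V/def2-TZVP//B3LYP-D3(BJ)/def2-SVP in the gas phase.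

The standard state of a free energy says at which reference pressure or, for dissolved species, at which reference concentration every species is counted. On the molar reference the harmonic treatment shows an 8.1 kcal/mol barrier in free energy (harmonic, 1 M) above the reactant at its lowest located minimum at ωB97M-V/def2-TZVP//B3LYP-D3(BJ)/def2-SVP in the gas phase. The low-mode treatment there shows an 8.2 kcal/mol barrier in free energy (low modes after Grimme, 1 M) above the reactant at its lowest located minimum at ωB97M-V/def2-TZVP//B3LYP-D3(BJ)/def2-SVP in the gas phase.

Then the starting point of the count, which is worth writing down separately. There is one molecule on the left, and the minimum at the reactant end of the path is a zero of its own. Counted from there, the calculation has a 10.2 kcal/mol barrier in electronic energy above the minimum at the reactant end of the path at ωB97M-V/def2-TZVP//B3LYP-D3(BJ)/def2-SVP in the gas phase.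

Where does the step lead? The path ends with a reaction energy that comes to -38.6 kcal/mol in electronic energy between the minima at the two ends of the path at ωB97M-V/def2-TZVP//B3LYP-D3(BJ)/def2-SVP in the gas phase. Beside it stands a reaction energy that comes to -36.4 kcal/mol in electronic energy between the minima at the two ends of the path at B3LYP-D3(BJ)/def2-SVP in the gas phase. Last comes a reaction energy that comes to -38.9 kcal/mol in electronic energy between the separate, relaxed molecules of the two sides at ωB97M-V/def2-TZVP//B3LYP-D3(BJ)/def2-SVP in the gas phase.

The blind forecast of -50.0 kcal/mol for the reaction energy in electronic energy between the separate, relaxed molecules of the two sides at ωB97M-V/def2-TZVP//B3LYP-D3(BJ)/def2-SVP in the gas phase came out 11.1 kcal/mol too low.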